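What bonds change in `[H]/N=[CH:7]/[CH:9](C)[C:6](N)=[C:8]=C>>[H]/N=[CH:7]/[C:8](=C)/[C:6](N)=[CH:9]\C`, and how far does the barrier of this step depend on the way it is calculated?

C8-C7 has to be made and C7-C9 has to be broken. C6-C9 rises to a double bond, and C6-C8 drops to a single bond. Steps of two public data sets, computed anew, with the same pattern of forming, breaking and order-changing bonds between the same elements make up its class.

Take the reactant along its chain, from the nitrogen end. The nitrogen bears one hydrogen and is double-bonded to C7, an imine carbon with one hydrogen of its own. C7 is singly bonded to C9. C9 bears one hydrogen and a methyl group, and its remaining single bond goes to C6. C6 bears an amino group and is double-bonded to C8, and C8 is double-bonded in turn to a terminal methylene carbon, so C6, C8 and that methylene carbon make up an allene. C8 bears no hydrogen. C6 stands between C9, the partner of C7 in the reactant, and C8, the partner of C7 in the product. The imine unit passes as a whole from C9 to C8, across C6, and its carbon-nitrogen double bond stays as drawn. The amino group stays on C6 and the methyl group on C9. At the saddle point the reacting atoms C7, C8, C6 and C9 form a ring of four atoms. New in the product are two carbon-carbon double bonds joined through C6 and C8: C8 now bears the imine carbon beside its methylene, and C9, with its hydrogen and methyl group, is double-bonded to C6.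

Gas phase, electronic energies, barriers from the minimum at the reactant end of the path; the geometries come from B3LYP-D3(BJ)/def2-SVP. +0.3 kcal/mol: by so much this step's barrier moves from M06-2X/def2-TZVP, 65.2 kcal/mol, to ωB97M-V/def2-TZVP, 65.5 kcal/mol. That move has a median of +0.4 kcal/mol in its class (808 steps computed alike) and runs from -1.1 kcal/mol to +2.2 kcal/mol in eight of ten: this step lies inside that span. The class's median move, +0.4 kcal/mol, is small: what counts on a next step of this class computed alike is the allowance: the barrier at M06-2X/def2-TZVP with the median added came within 1.8 kcal/mol of the barrier at ωB97M-V/def2-TZVP in eight of ten or more of these steps. For this step too the sum came within the allowance: 65.6 kcal/mol, 0.1 kcal/mol from its barrier at ωB97M-V/def2-TZVP; without the median added the miss is 0.3 kcal/mol; this step is one of the 808 steps counted.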